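Look first at what sits on the reacting atoms. In `N#C[C:2]1=[CH:7][CH:1]=[CH:3]C1` the cyano group stands on C2, one end of the four-carbon chain C2, C7, C1, C3 inside a five-membered ring. In `FC(F)(F)[CH:5]=[O:4]` the trifluoromethyl group stands on C5, the carbonyl carbon, next to O4. Which bonds must change to reach `N#C[C@:2]12C[C@H:3]([CH:1]=[CH:7]1)[O:4][C@H:5]2C(F)(F)F`? C2-C5 forms and C3-O4 forms. C7-C1 rises to a double bond. C2-C7, C1-C3 and C5-O4 each drop to a single bond. At the saddle point the reacting atoms make a ring of six atoms, in the exo shape.

How high is the climb? The forecaster reasoned that the cyano group makes the ring less willing toward an aldehyde that is itself short of electrons. It expected the ring to help, since the four carbons should already be locked in the reactive shape. The forecaster judged a carbonyl group to be a poorer partner than an alkene, and it expected the barrier to exceed that of all-carbon cases. For the reaction energy, the forecaster thought that trading two pi bonds for two sigma bonds should release energy. It expected the bridged framework and the sacrificed carbonyl double bond to take some of that release back.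

Now you need a convention: what follows is electronic energy at ωB97M-V/def2-TZVP on geometries from B3LYP-D3(BJ)/def2-SVP in the gas phase wherever nothing else is named, with each barrier counted from the separated molecules. The saddle point then stands at a barrier in electronic energy above the separated molecules at ωB97M-V/def2-TZVP//B3LYP-D3(BJ)/def2-SVP in the gas phase that comes to 18.0 kcal/mol. The blind forecast of 21.0 kcal/mol for the barrier in electronic energy above the separated molecules at ωB97M-V/def2-TZVP//B3LYP-D3(BJ)/def2-SVP in the gas phase came out 3.0 kcal/mol too high. On the product side, the blind forecast of -18.0 kcal/mol for the reaction energy in electronic energy between the separate, relaxed molecules of the two sides at ωB97M-V/def2-TZVP//B3LYP-D3(BJ)/def2-SVP in the gas phase came out 3.8 kcal/mol too low.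

What else can the same saddle point be quoted as? Step through the kinds of energy. You meet a barrier in electronic energy with zero-point energy above the separated molecules at ωB97M-V/def2-TZVP//B3LYP-D3(BJ)/def2-SVP in the gas phase that comes to 20.0 kcal/mol. Then comes a barrier in enthalpy above the separated molecules at ωB97M-V/def2-TZVP//B3LYP-D3(BJ)/def2-SVP in the gas phase that comes to 19.1 kcal/mol. The free energy of activation is the free energy of the transition state minus that of the starting molecules, thermal and entropy terms included. Here you find a barrier in free energy (harmonic, 1 atm) above the separated molecules at ωB97M-V/def2-TZVP//B3LYP-D3(BJ)/def2-SVP in the gas phase that comes to 33.9 kcal/mol. With the other treatment of low modes there is a barrier in free energy (low modes after Grimme, 1 atm) above the separated molecules at ωB97M-V/def2-TZVP//B3LYP-D3(BJ)/def2-SVP in the gas phase that comes to 34.2 kcal/mol. Change the standard state and you have a barrier in free energy (harmonic, 1 M) above the separated molecules at ωB97M-V/def2-TZVP//B3LYP-D3(BJ)/def2-SVP in the gas phase that comes to 32.0 kcal/mol.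

And other levels? Keeping the structures of the saddle point and of the minima on both sides as B3LYP-D3(BJ)/def2-SVP gave them, the barrier in electronic energy above the separated molecules in the gas phase is 13.9 kcal/mol at B3LYP-D3(BJ)/def2-SVP, 13.7 kcal/mol at M06-2X/6-31G(d), 16.6 kcal/mol at ωB97X-D/def2-SVP and 18.0 kcal/mol at ωB97M-V/def2-TZVP. Against the geometry's own level, set against B3LYP-D3(BJ)/def2-SVP, ωB97X-D/def2-SVP//B3LYP-D3(BJ)/def2-SVP raises the barrier, counted from the separated molecules, by 2.7 kcal/mol, both in electronic energy in the gas phase. Likewise, set against B3LYP-D3(BJ)/def2-SVP, M06-2X/6-31G(d)//B3LYP-D3(BJ)/def2-SVP moves the barrier, counted from the separated molecules, by 0.1 kcal/mol, which counts as about the same, both in electronic energy in the gas phase. Last, the media: going from the gas phase to a conductor-like polarizable continuum model of toluene at B3LYP-D3(BJ)/def2-SVP, in electronic energy, moves the barrier, counted from the separated molecules, by 0.1 kcal/mol, which counts as about the same. For acetonitrile, going from the gas phase to the SMD (solvation model based on density) continuum model of acetonitrile at B3LYP-D3(BJ)/def2-SVP, in electronic energy, moves the barrier, counted from the separated molecules, by 0.4 kcal/mol, which counts as about the same.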